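`C/[N:6]=[C:7](\c1cccnc1)[N:3]=[N+:4]=[N-:1]>>C[n:6]1[c:7](-c2cccnc2)[n:3][n:4][n:1]1`

`C[Si](C)(C)C/[C:7](=[N:6]\C)[N:3]=[N+:4]=[N-:1]>>C[Si](C)(C)C[c:7]1[n:6](C)[n:1][n:4][n:3]1`

One class holds both reactions shown: taken from left to right as drawn, either one is an azide-tetrazole ring closure.

One group is all that separates the two structures: C7 carries a 3-pyridyl ring in the 3-pyridyl member and a (trimethylsilyl)methyl group in the (trimethylsilyl)methyl member. On the left-hand side of each reaction stands an open chain: N6, with its methyl group, is double-bonded to C7, and C7 is joined to the azide chain N3, N4, N1, whose end atom N1 is bonded to nothing else. On the right-hand side of each stands a tetrazole, a five-membered ring of one carbon and four nitrogens. For both members the new bond is N6-N1, and it closes the ring. No atom leaves either molecule, and no pair of bonded atoms comes apart. In a Kekulé drawing of the ring, N6-C7 and N3-N4 drop to single bonds and C7-N3 rises to a double bond. The formal charges of the azide chain are absent from the right-hand side. The changed group stands on C7 on both sides, directly on an atom whose bonds change: on the open-chain carbon at the left, on the ring carbon between N3 and N6 at the right. In the 3-pyridyl member a ring carbon is bound to C7, and the pyridine nitrogen stands two bonds from that carbon. In the (trimethylsilyl)methyl member a methylene carbon is bound to C7, and the silicon stands on that methylene carbon.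

For both members the reaction energy is taken between the reactant and the product, each at its lowest located minimum, right-hand side less left-hand side; gas phase and electronic energy are common to the four reaction energies; at neither level is a structure relaxed again: reactants and products stand as optimised at B3LYP-D3(BJ)/def2-SVP; a difference of 1.0 kcal/mol or less is too close to call; above that, the lower reaction energy is the more negative or less positive one.

For the reaction energy at B3LYP-D3(BJ)/def2-SVP the calculation returns -18.0 kcal/mol for the 3-pyridyl member and -16.6 kcal/mol for the (trimethylsilyl)methyl member; the difference comes to 1.4 kcal/mol, and the lower value belongs to the 3-pyridyl member.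

Taken at B3LYP-D3(BJ)/def2-TZVP, the reaction energy is -16.5 kcal/mol in the 3-pyridyl member's case and -15.3 kcal/mol in the (trimethylsilyl)methyl member's, so that the 3-pyridyl member lies 1.2 kcal/mol lower.

The difference, the (trimethylsilyl)methyl member's reaction energy less the 3-pyridyl member's, is what a formal exchange would cost or give: the (trimethylsilyl)methyl member's reaction forwards together with the 3-pyridyl member's backwards.

Putting B3LYP-D3(BJ)/def2-TZVP in place of B3LYP-D3(BJ)/def2-SVP shifts the 3-pyridyl member's reaction energy by +1.5 kcal/mol and the (trimethylsilyl)methyl member's by +1.3 kcal/mol; that takes the difference from +1.4 kcal/mol to +1.2 kcal/mol: a change of 0.2 kcal/mol.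

For 447 counted pairs from 391 reactions of the class, signs aside, the median is 0.1 kcal/mol for a reaction energy's shift and 0.1 kcal/mol for a difference's change, and 0.3 kcal/mol bounds the change in eight pairs out of ten; 162 pairs can be ranked at B3LYP-D3(BJ)/def2-SVP, and at B3LYP-D3(BJ)/def2-TZVP the ranking is unchanged in 153, reversed in none and lost, as too close, in 9; this pair was itself counted for the class.

For a pair of the class that was not counted, no correction is applied: the difference at B3LYP-D3(BJ)/def2-SVP is taken over at B3LYP-D3(BJ)/def2-TZVP, and eight times out of ten that misses by 0.3 kcal/mol or less; the ranking is kept in 153 of 162 ranked pairs; for a single reaction energy the median shift, 0.1 kcal/mol, is not above the 0.1 kcal/mol by which a difference changes; the 0.3 kcal/mol reflects how the differences scatter, not how accurate either level is.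

This pair's own difference changes by 0.2 kcal/mol between the two settings, within the rule's 0.3 kcal/mol; and the 3-pyridyl member keeps the lower reaction energy from B3LYP-D3(BJ)/def2-SVP to B3LYP-D3(BJ)/def2-TZVP.

How often such an estimate holds was counted on some computed cases of the class; for further cases it may hold less often.

On the same geometries the more reliable ωB97M-V/def2-TZVP gives reaction energies of -23.3 kcal/mol for the 3-pyridyl member and -22.6 kcal/mol for the (trimethylsilyl)methyl member.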